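Which bonds have to be made and broken in the step `O=[C:8]=[C:4](F)F.FC(F)(F)[C:2]#[CH:9]>>O=[C:8]1[C:4](F)(F)[C:2](C(F)(F)F)=[CH:9]1`, and what stands at the reacting atoms? The step drawn here, read from left to right, is a [2+2] cycloaddition of a ketene with an alkyne to a cyclobutenone. Two bonds have to be made, C4-C2 and C8-C9, and neither of them exists on the left side. No bond has to be broken outright: C4-C8 drops to a single bond, and C9-C2, a triple bond in the alkyne, is a double bond in the product. On the left stand two separate molecules. The ketene `O=[C:8]=[C:4](F)F` is a chain of oxygen, C8 and C4 joined by two double bonds. C8 bears nothing besides its oxygen and C4, and C4 carries two fluorine atoms. The alkyne `[CH:9]#[C:2]C(F)(F)F` has C2 and C9 as its triple-bonded pair; C2 carries the trifluoromethyl group and C9 a hydrogen atom. On the right stands one molecule, the cyclobutenone `O=[C:8]1[CH:9]=[C:2](C(F)(F)F)[C:4]1(F)F`, with a ring of four carbon atoms. Within it, C8 is the carbonyl carbon, bonded to C4 and C9. C4 has four single bonds, to its two fluorine atoms, to C8 and to C2. Each reaction energy is taken between the separate, relaxed molecules of the two sides; one set of geometries, optimised at B3LYP-D3(BJ)/def2-SVP, serves both levels; all energies are electronic energies in the gas phase. From B3LYP-D3(BJ)/def2-SVP to ωB97M-V/def2-TZVP this step's reaction energy goes from -73.4 kcal/mol to -73.0 kcal/mol: a shift of +0.4 kcal/mol. Over 76 counted steps of this class, the median shift is +2.2 kcal/mol, with eight of ten between +0.3 kcal/mol and +3.5 kcal/mol; this step is among those counted and lies inside that span. As to a further step of the class, add 2.2 kcal/mol to its reaction energy at B3LYP-D3(BJ)/def2-SVP to estimate the one at ωB97M-V/def2-TZVP, give or take 1.9 kcal/mol (how far that span reaches from its median); the margin is on the shift between the two levels alone, not on how accurate either level is. For this step the rule yields -73.4 kcal/mol plus 2.2 kcal/mol, that is -71.2 kcal/mol; at ωB97M-V/def2-TZVP the calculation gives -73.0 kcal/mol, a gap of 1.8 kcal/mol, inside the margin.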